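Look at what you can read off the drawing, starting with the groups on the reacting atoms: `O=[C:5]=[CH:9]Cl.C1C[CH:2]=[CH:4]1>>O=[C:5]1[C@@H:9](Cl)[C@@H:2]2CC[C@H:4]12`.

As drawn, from left to right, this step is a [2+2] cycloaddition of a ketene with an alkene to a cyclobutanone.

What do you find on the ketene? Its central carbon, C5, carries the oxygen, and its end carbon, C9, carries a chlorine and one hydrogen. And the partner? That is cyclobutene, a four-membered ring whose double bond joins C2 and C4, each with one hydrogen and each next to a methylene group of the ring. What stands on the product side? One molecule: a cyclobutanone that shares its C2-C4 edge with a second four-membered ring. Which bonds are new there? Two bonds form, C9-C2 and C5-C4, and they close the ring of the ketone. What is gone? Two double bonds: C9-C5 drops to a single bond, and C4-C2 drops to a single bond. C9, C2 and C4 are all stereocentres in the product, each drawn with a defined configuration.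

Throughout this class two molecules become one; geometries, harmonic frequencies and energies are all computed at B3LYP-D3(BJ)/def2-SVP in the gas phase; a reaction energy here is the product side's energy less the reactant side's, taken between the separate, relaxed molecules of the two sides. The correction of this step is +4.2 kcal/mol: its reaction energy is -37.6 kcal/mol in electronic energy and -33.4 kcal/mol with zero-point energy. Zero-point energy is what vibrations hold even at absolute zero; two molecules end as one, so free motion has turned into further vibrations, and the product side holds more zero-point energy. Whatever the class, over 22,029 computed steps in which two molecules become one, the largest with 28 non-hydrogen atoms, around a median of +4.5 kcal/mol, four in five of the corrections lie from +3.4 kcal/mol to +5.6 kcal/mol; a step of an unknown class can go by this: add 4.5 kcal/mol to its electronic reaction energy, give or take 1.1 kcal/mol. That count is mostly of cycloadditions, though, and a whole class of any kind can lie outside its margin. In this one class 85 steps are counted: median correction +4.1 kcal/mol, four fifths of them between +3.5 kcal/mol and +5.0 kcal/mol; the step told here stands inside that range. On a further step of the class the estimate of the reaction energy with zero-point energy is its electronic reaction energy plus 4.1 kcal/mol, give or take 0.9 kcal/mol, as far as that range reaches from the median; both margins are on the correction between the two kinds of energy, neither on the level's own error. Here the rule by the count of molecules yields -33.1 kcal/mol and the calculation -33.4 kcal/mol: a gap of 0.3 kcal/mol, inside that rule's margin of 1.1 kcal/mol. With the class known, -37.6 kcal/mol plus 4.1 kcal/mol comes to -33.5 kcal/mol, which leaves 0.1 kcal/mol to the computed -33.4 kcal/mol, inside the class's margin of 0.9 kcal/mol; here the class's rule comes nearer.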